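`CO[c:5]1o[cH:8][cH:7][cH:9]1.C/[N:6]=[CH:1]/C1CC1`

What is the barrier of this step, and which of its numbers do I quote?

Start with the groups as drawn. In the five-membered ring, C5 carries a methoxy group and stands next to the ring oxygen, while C8, on the other side of that oxygen, carries a hydrogen. In the other molecule, C1 carries a cyclopropyl group and a hydrogen, and N6 carries a methyl group. The step as drawn is `CO[c:5]1o[cH:8][cH:7][cH:9]1.C/[N:6]=[CH:1]/C1CC1>>CO[C@@:5]12O[C@@H:8]([CH:7]=[CH:9]1)[C@H:1](C1CC1)[N:6]2C`.

As drawn, from left to right, this step is a hetero-Diels-Alder reaction of a diene with a heterodienophile.

Two bonds form: C8-C1 and C5-N6. C7-C9 rises to a double bond, and C1-N6 drops to a single bond. The transition state we are looking at is the exo one.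

From these structures one would expect the methoxy group to push electron density toward C8. The forecaster reasoned that the imine would be only a weak acceptor. It reasoned that the poor polar match would raise the barrier and that the strong donor would hold it down. The forecaster thought that giving up the furan ring would cost energy. It reasoned that the new carbon-nitrogen bond would be weaker than a carbon-carbon one. It argued that the two oxygens and the nitrogen on C5 would pay back part of that cost. The step would then release energy on balance.

Now for the numbers. To keep them apart, unless something else is named, an energy here is an electronic energy at ωB97M-V/def2-TZVP on geometries from B3LYP-D3(BJ)/def2-SVP in the gas phase and a barrier is counted from the separated molecules. The calculation gives a barrier of 22.5 kcal/mol in electronic energy above the separated molecules at ωB97M-V/def2-TZVP//B3LYP-D3(BJ)/def2-SVP in the gas phase.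

The blind forecast of 24.0 kcal/mol for the barrier in electronic energy above the separated molecules at ωB97M-V/def2-TZVP//B3LYP-D3(BJ)/def2-SVP in the gas phase came out 1.5 kcal/mol too high, which counts as a hit.

That is the bare electronic figure, so let us walk through the other kinds of energy. Next comes a barrier of 23.8 kcal/mol in electronic energy with zero-point energy above the separated molecules at ωB97M-V/def2-TZVP//B3LYP-D3(BJ)/def2-SVP in the gas phase. Enthalpy follows, with a barrier of 23.0 kcal/mol in enthalpy above the separated molecules at ωB97M-V/def2-TZVP//B3LYP-D3(BJ)/def2-SVP in the gas phase.

The free energy of activation is the free-energy gap between the saddle point and the starting point of the count, and it is the quantity that enters a rate. For this step we find a barrier of 37.6 kcal/mol in free energy (harmonic, 1 atm) above the separated molecules at ωB97M-V/def2-TZVP//B3LYP-D3(BJ)/def2-SVP in the gas phase. A different treatment of the low modes brings a barrier of 37.9 kcal/mol in free energy (low modes after Grimme, 1 atm) above the separated molecules at ωB97M-V/def2-TZVP//B3LYP-D3(BJ)/def2-SVP in the gas phase. Changing the standard state as well, we arrive at a barrier of 35.7 kcal/mol in free energy (harmonic, 1 M) above the separated molecules at ωB97M-V/def2-TZVP//B3LYP-D3(BJ)/def2-SVP in the gas phase and a barrier of 36.0 kcal/mol in free energy (low modes after Grimme, 1 M) above the separated molecules at ωB97M-V/def2-TZVP//B3LYP-D3(BJ)/def2-SVP in the gas phase.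

So far every count has started from the separated molecules. The two partners can also sit together as a complex, the minimum at the reactant end of the path, and that gives us a second zero. Starting there, the saddle point stands at a barrier of 27.6 kcal/mol in electronic energy above the complex of the two partners at ωB97M-V/def2-TZVP//B3LYP-D3(BJ)/def2-SVP in the gas phase. For the free energy, the same complex gives a barrier of 30.0 kcal/mol in free energy (low modes after Grimme, 1 M) above the complex of the two partners at ωB97M-V/def2-TZVP//B3LYP-D3(BJ)/def2-SVP in the gas phase. Counted from the complex of the two partners the barrier in electronic energy at B3LYP-D3(BJ)/def2-SVP in the gas phase is 7.9 kcal/mol higher than counted from the separated molecules. One caution: in a basis of this size each partner borrows the other's basis functions once the two are close, which lowers the complex and the transition state by a few kcal/mol against the separated molecules (basis-set superposition).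

Finally, where does the step lead? The path ends with a reaction energy that comes to -4.0 kcal/mol in electronic energy between the minima at the two ends of the path at ωB97M-V/def2-TZVP//B3LYP-D3(BJ)/def2-SVP in the gas phase. The same two minima also show a reaction energy that comes to 2.6 kcal/mol in electronic energy between the minima at the two ends of the path at B3LYP-D3(BJ)/def2-SVP in the gas phase. The two sides have a reaction energy that comes to -9.0 kcal/mol in electronic energy between the separate, relaxed molecules of the two sides at ωB97M-V/def2-TZVP//B3LYP-D3(BJ)/def2-SVP in the gas phase.

The blind forecast of -12.0 kcal/mol for the reaction energy in electronic energy between the separate, relaxed molecules of the two sides at ωB97M-V/def2-TZVP//B3LYP-D3(BJ)/def2-SVP in the gas phase came out 3.0 kcal/mol too low.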